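`CC1O[C:9](C)(C)[C:6]1(O)[OH:1]>>CC(O[CH:9](C)C)[C:6](O)=[O:1]`

As drawn, the reactant is a four-membered ring of one oxygen and three carbons. One ring carbon bears two hydroxyl groups, its neighbour bears two methyl groups, and the remaining ring carbon bears one methyl group. The product is an open-chain carboxylic acid with an isopropyl ether. C9-H1 forms, while O1-H1 and C9-C6 break. Which bond has come furthest at the transition state: the ring bond between the diol carbon and the dimethyl carbon, the bond between oxygen and hydrogen in one hydroxyl group, or the new bond from the dimethyl carbon to that hydrogen?

The Wiberg bond orders (IAO basis, at B3LYP-D3(BJ)/def2-SVP) of the bonds that change, each at the reactant end of the path, at the transition state and at the product end: C9-H1 0.00, 0.24, 0.92; O1-H1 0.85, 0.34, 0.01; C9-C6 0.90, 0.38, 0.00; C6-O1 0.98, 1.15, 1.79.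

O1-H1 is the bond within one of the two hydroxyl groups on the diol carbon, and C9-H1 joins that hydroxyl hydrogen to the ring carbon with the two methyl groups. In the calculation, of the bonds that form or break, O1-H1, which breaks, has come furthest at the transition state, 61% of its change in bond order, and C9-H1, which forms, least, 26%.

In the mode that belongs to the single imaginary frequency of 2173i cm-1 at the transition state, C9-H1 has the largest share of the stretching of the three forming and breaking bonds: 57%.

Atom by atom, the IAO charge, at B3LYP-D3(BJ)/def2-SVP, in e at the reactant end of the path, the transition state, the product end: H1 0.34, 0.35, 0.13; O1 -0.53, -0.61, -0.45; C6 0.39, 0.48, 0.50; C9 0.20, 0.05, 0.11.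

C9 sits between the ring oxygen and the diol carbon C6, and in the product it is the central carbon of the isopropyl group. On this atom the computed charges show that the largest shift toward negative charge among the named atoms on the way to the transition state is C9's: 0.15 e.

The Wiberg orders of an atom's own changing bonds, summed at the reactant end of the path, then at the transition state, then at the product end: C9 (C9-H1 and C9-C6): 0.90, 0.62, 0.92, with its lowest value at the transition state.

The reacting atoms H1, O1, C6 and C9 form a ring of four atoms at the transition state, and the calculation gives a barrier of 67.7 kcal/mol in electronic energy above the minimum at the reactant end of the path at ωB97M-V/def2-TZVP//B3LYP-D3(BJ)/def2-SVP in the gas phase.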